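`CC(=O)N(C)[C:5]1=[C:4](C(F)(F)F)[N:6](C)[C:3](=[O:8])[C:7]1=O>>CC(=O)N(C)[C:5](/[C:4](C(F)(F)F)=[N:6]/C)=[C:7]=O.[C-:3]#[O+:8]`

`CC(=O)OC[C:5]1=[C:4](C(F)(F)F)[N:6](C)[C:3](=[O:8])[C:7]1=O>>CC(=O)OC[C:5](/[C:4](C(F)(F)F)=[N:6]/C)=[C:7]=O.[C-:3]#[O+:8]`

The two reactions drawn here belong to one class: read from left to right, each is a loss of carbon monoxide from a pyrrole-2,3-dione to an imidoylketene.

The same ring stands in the acetyl(methyl)amino member and in the acetoxymethyl member: five atoms, in the order C5, C4, N6, C3, C7, closed by the bond from C7 to C5. A double bond joins C5 and C4. C4 bears a trifluoromethyl group, N6 bears a methyl group, and C3 and C7 are both carbonyl carbons, with O8 as the oxygen on C3. In both reactions two bonds break, N6-C3 and C3-C7, and no bond forms. C3 leaves the ring with O8, and C3-O8 rises to a triple bond. N6-C4 rises to a double bond, C5-C4 drops to a single bond, and C7-C5 rises to a double bond. The one group that is changed stands on C5. In the acetyl(methyl)amino member, C5 carries a nitrogen bearing a methyl group and an acetyl group; in the acetoxymethyl member, it carries a methylene carbon bearing the oxygen of an acetate ester. C5 keeps its bonds to C4 and C7, and it is next to C7, one end of a bond that breaks. Each member gives carbon monoxide, made up of C3 and O8, and an open-chain imidoylketene. In that ketene, C7 keeps its oxygen, the changed group stays on C5, and C4 holds the trifluoromethyl group and the imine bond to N6.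

A barrier means, for both members, the height above the reactant at its lowest located minimum; both kinds of energy are computed on one set of geometries, optimised at B3LYP-D3(BJ)/def2-SVP, with the harmonic frequencies from there; every barrier below is computed at B3LYP-D3(BJ)/def2-SVP in the gas phase; a gap is called only where it is larger than 1.0 kcal/mol; 298.15 K and 1 atm, ideal gas, are the conditions of the free energies.

The acetyl(methyl)amino member's barrier stands at 49.8 kcal/mol and the acetoxymethyl member's at 48.6 kcal/mol in electronic energy; between the two lies a gap of 1.2 kcal/mol, the acetoxymethyl member being the lower.

In free energy the barrier is 44.5 kcal/mol for the acetyl(methyl)amino member and 44.2 kcal/mol for the acetoxymethyl member; with 0.3 kcal/mol between the two, the barriers are too close to call.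

Between electronic energy and free energy the two barriers move by -5.3 kcal/mol (the acetyl(methyl)amino member) and -4.4 kcal/mol (the acetoxymethyl member); with its sign, as the acetoxymethyl member's barrier less the acetyl(methyl)amino member's, the gap reads -1.2 kcal/mol and then -0.3 kcal/mol: a move of 0.9 kcal/mol.

With 218 pairs of 155 reactions of this class counted, a barrier's move has a median size of 4.6 kcal/mol, a gap's move one of 0.3 kcal/mol, and eight of ten gaps move by no more than 0.7 kcal/mol; among the 152 pairs with a called gap in electronic energy the order is the same in free energy for 146, the other way round for none and too close to call for 6; this pair is among those counted.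

Turning to a further pair of the class, the estimate of the gap in free energy is the gap in electronic energy, to within 0.7 kcal/mol in eight cases of ten; against a gap's 0.3 kcal/mol, a barrier's own median move is 4.6 kcal/mol: twice as much or more; the 0.7 kcal/mol comes from the spread of the gaps' moves and says nothing of the error of the harmonic treatment.

With 0.9 kcal/mol, the move of this pair's gap lies beyond the allowance of 0.7 kcal/mol; the order of the two is called in electronic energy and too close to call in free energy.

How often such an estimate holds was counted on some computed cases of the class; for further cases it may hold less often.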